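Five atoms make up the ring in which the bonds change at the saddle point, and the drawn reaction shows where they come from: `CC(=O)[C:5]#[N+:2][O-:6].N#C/[CH:7]=[CH:3]/C(F)(F)F>>CC(=O)[C:5]1=[N:2][O:6][C@H:7](C#N)[C@H:3]1C(F)(F)F`. C5, N2 and O6 belong to the left-hand molecule, which has a carbon-nitrogen triple bond, a plus charge on N2, a minus charge on O6 and an acetyl group on C5. C7 and C3 are the two carbons of the double bond in the right-hand molecule; C7 bears the cyano group and C3 the trifluoromethyl group. The step drawn here, read from left to right, is a 1,3-dipolar cycloaddition of a nitrile oxide to an alkene. Two bonds form, C5-C3 and O6-C7. C3-C7 drops to a single bond, and C5-N2 goes from triple to double as drawn. The product is a five-membered ring with N2 and O6 side by side and the acetyl group on C5.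

The saddle point and the minima on both sides were optimised at B3LYP-D3(BJ)/def2-SVP, and every other level here is a single point on those geometries. How high is the barrier at each level? What does the reaction energy come to? How far does each barrier stand from the one at the geometry's own level? What follows is electronic energy at B3LYP-D3(BJ)/def2-SVP in the gas phase wherever nothing else is named, with each barrier counted from the separated molecules.

The calculation finds a barrier in electronic energy above the separated molecules at B3LYP-D3(BJ)/def2-SVP in the gas phase that comes to 4.2 kcal/mol. A single point yields a barrier in electronic energy above the separated molecules at PBE0-D3(BJ)/def2-SVP//B3LYP-D3(BJ)/def2-SVP in the gas phase that comes to 4.2 kcal/mol. Another single point yields a barrier in electronic energy above the separated molecules at M06-2X/6-311+G(d,p)//B3LYP-D3(BJ)/def2-SVP in the gas phase that comes to 9.6 kcal/mol. The remaining single point returns a barrier in electronic energy above the separated molecules at ωB97X-D/6-311+G(d,p)//B3LYP-D3(BJ)/def2-SVP in the gas phase that comes to 10.4 kcal/mol.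

Now the product side of the step. Here the computed figure is a -40.7 kcal/mol reaction energy in electronic energy between the separate, relaxed molecules of the two sides at B3LYP-D3(BJ)/def2-SVP in the gas phase. Next stands a -47.3 kcal/mol reaction energy in electronic energy between the separate, relaxed molecules of the two sides at PBE0-D3(BJ)/def2-SVP//B3LYP-D3(BJ)/def2-SVP in the gas phase. Then comes a -46.9 kcal/mol reaction energy in electronic energy between the separate, relaxed molecules of the two sides at M06-2X/6-311+G(d,p)//B3LYP-D3(BJ)/def2-SVP in the gas phase. The list closes with a -43.8 kcal/mol reaction energy in electronic energy between the separate, relaxed molecules of the two sides at ωB97X-D/6-311+G(d,p)//B3LYP-D3(BJ)/def2-SVP in the gas phase.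

Back to the barrier, with each single point set beside the geometry's own level in the same order. To begin, going from B3LYP-D3(BJ)/def2-SVP to PBE0-D3(BJ)/def2-SVP//B3LYP-D3(BJ)/def2-SVP, in electronic energy in the gas phase, moves the barrier, counted from the separated molecules, by 0.0 kcal/mol, which counts as about the same. Next, going from B3LYP-D3(BJ)/def2-SVP to M06-2X/6-311+G(d,p)//B3LYP-D3(BJ)/def2-SVP, in electronic energy in the gas phase, raises the barrier, counted from the separated molecules, by 5.4 kcal/mol. Finally, going from B3LYP-D3(BJ)/def2-SVP to ωB97X-D/6-311+G(d,p)//B3LYP-D3(BJ)/def2-SVP, in electronic energy in the gas phase, raises the barrier, counted from the separated molecules, by 6.2 kcal/mol.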